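`[CH2:5]=[N+:2]=[N-:7].C/[CH:4]=[CH:8]/C>>C[C@H:4]1[CH2:5][N:2]=[N:7][C@@H:8]1C`

`[CH2:5]=[N+:2]=[N-:7].C/[CH:4]=[CH:8]/[N+](=O)[O-]>>C[C@@H:4]1[CH2:5][N:2]=[N:7][C@H:8]1[N+](=O)[O-]`

Each of the two reactions drawn here, read from left to right, is a 1,3-dipolar cycloaddition of a diazo compound to an alkene.

Same in both: the dipole is diazomethane, with C5 as its carbon end, N2 in the middle with the formal plus charge and N7 at the other end with the formal minus charge. The alkene carbons are C4 and C8, the double bond is trans, and C4 carries a methyl group in both. Two bonds form, C5-C4 and N7-C8. In the same step C5-N2 drops to a single bond and C4-C8 drops to a single bond. Nothing is drawn as breaking. The one change is the group on C8, a reacting atom that gains a bond: a methyl group in the methyl member, whose alkene is a butene, and a nitro group, attached through its nitrogen, in the nitro member, whose alkene is a nitropropene. Each product is a five-membered ring of C4, C5, N2, N7 and C8, with N2 and N7 doubly bonded. The methyl member's ring has methyl groups on C4 and C8; the nitro member's ring has a methyl group on C4 and a nitro group on C8.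

No structure is optimised anew for the other kind of energy: geometries and harmonic frequencies are those of B3LYP-D3(BJ)/def2-SVP; no lower barrier is named where the two lie within 1.0 kcal/mol; the zero of both barriers is the separated molecules; the numbers compared are barriers at B3LYP-D3(BJ)/def2-SVP in the gas phase; to get the zero-point-corrected energy, the harmonic vibrations' zero-point energy is added to the electronic energy.

The methyl member comes to a barrier of 15.4 kcal/mol in electronic energy, the nitro member to one of 7.1 kcal/mol, a gap of 8.3 kcal/mol with the nitro member as the lower.

In the zero-point-corrected energy the calculation gives 17.3 kcal/mol for the methyl member and 9.3 kcal/mol for the nitro member: the nitro member has the lower one, by 8.0 kcal/mol.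

The barriers move by +1.9 kcal/mol for the methyl member and by +2.2 kcal/mol for the nitro member between electronic energy and the zero-point-corrected energy: the gap (the nitro member's barrier less the methyl member's) goes from -8.3 kcal/mol to -8.0 kcal/mol and so moves by 0.3 kcal/mol.

Taking the counted pairs of the class together, 122 pairs of 139 reactions, barriers move by 1.9 kcal/mol in the median, gaps by 0.2 kcal/mol, each taken without its sign; in eight of ten pairs the gap moves by 0.3 kcal/mol at most; where the gap is called in electronic energy, in 102 pairs, the order holds in the zero-point-corrected energy in 102, turns in none and is too close to call in none; this pair is among those counted.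

With a further pair of the class in view, carry the gap over from electronic energy to the zero-point-corrected energy unchanged and allow 0.3 kcal/mol, which covers eight cases of ten; a barrier by itself moves by 1.9 kcal/mol in the median, at least twice as far as a gap (0.2 kcal/mol); these numbers are on the change of the kind of energy alone, not on how true the harmonic treatment is.

Worked on this pair: a move of 0.3 kcal/mol, within the 0.3 kcal/mol that eight of ten keep; the order of the two holds, with the nitro member the lower in electronic energy as in the zero-point-corrected energy.

How often such an estimate holds was counted on some computed cases of the class; for further cases it may hold less often.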